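The forecaster had the drawn structures, the list of bonds that change, the level and the medium, and it had no number from the calculation. Drawn as a reaction, the step is `[H]/[N:9]=[NH+:8]/[N-:2]/[CH:3]=[N:4]/C(C)(C)C>>CC(C)(C)[N:4]1[NH:9][NH:8][N:2]=[CH:3]1`.

The reactant is an open chain of five atoms: N9, N8, N2, C3 and N4. N9 and N8 each carry a hydrogen, N8 carries the formal plus charge, N2 carries the formal minus charge, and the tert-butyl group stands on N4. N9 is double-bonded to N8, and C3 is double-bonded to N4. In the product the two ends of the chain are joined, which gives a five-membered ring of four nitrogens and one carbon with no formal charges. So N9-N4 forms and N2-C3 rises to a double bond, while C3-N4 and N8-N9 each drop to a single bond.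

The forecaster pictured a ring closure in which N4 attacks N9. It reasoned that N4 should be a good nucleophile and that N9 should be electron-poor next to the positive N8. It judged that the closure should run strongly downhill, since separated charges would cost energy and the neutral ring would relieve them. The forecaster expected the main cost to be bringing the chain ends together and giving up part of the conjugation of the open form, and it guessed the barrier from that cost. The forecaster inferred an early transition state from so strong a release of energy. It expected the new bond to be still long at that point, well short of a finished single bond.

The calculation finds a saddle point with a single imaginary frequency of 350i cm-1. Along the path the bonds change in one stage. At the transition state the reacting atoms form a ring of five atoms.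

For the energies that come next, unless something else is named, an energy here is an electronic energy at M06-2X/def2-TZVP on geometries from B3LYP-D3(BJ)/def2-SVP in the gas phase, and a barrier is counted from the minimum at the reactant end of the path. Getting from the open chain over the top takes a 28.5 kcal/mol barrier in electronic energy above the minimum at the reactant end of the path at M06-2X/def2-TZVP//B3LYP-D3(BJ)/def2-SVP in the gas phase. The blind forecast of 12.0 kcal/mol for the barrier in electronic energy above the minimum at the reactant end of the path at M06-2X/def2-TZVP//B3LYP-D3(BJ)/def2-SVP in the gas phase lies 16.5 kcal/mol under the calculated value. The step as a whole comes out at a reaction energy in electronic energy between the minima at the two ends of the path at M06-2X/def2-TZVP//B3LYP-D3(BJ)/def2-SVP in the gas phase that comes to -3.2 kcal/mol. At this level the closure runs less strongly downhill than the forecaster expected.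

Now the new bond. The closed ring shows an N9-N4 distance of 1.44 Å at the product end of the path. The transition state shows an N9-N4 distance of 1.96 Å at the transition state. The forecast of 2.05 Å for N9-N4 is 0.09 Å longer than the calculated value and counts as a hit.

To follow the other changes along the chain, by bond order is meant the Wiberg bond order in the IAO basis, by charge the IAO charge, at B3LYP-D3(BJ)/def2-SVP. The new bond shows a bond order of 0.55 for N9-N4 at the transition state, and N9-N4 stands at 49% of its change in bond order. In the carbon part of the chain, N2-C3 has a bond order of 1.55 for N2-C3, and C3-N4 has a bond order of 1.42 for C3-N4. Among the nitrogens, N8-N9 has a bond order of 1.33 for N8-N9, and N2-N8 has a bond order of 1.05 for N2-N8.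

The two atoms that join start out with -0.38 e on N9 at the reactant end of the path and -0.29 e on N4. Their values at the top of the climb are -0.25 e on N9 at the transition state and -0.25 e on N4.

As for where the transition state stands on the path, the blind forecast that the transition state would be early does not hold: the transition state is central.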